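Read off the drawing, two neighbouring carbons sit at the centre of `C[CH2:4][CH:8](N)[C:2](C)(C)[O:7]N>>C[CH2:4][C:2](C)(C)[CH:8](N)[O:7]N`: C8 with its amino group and C2 with its two methyl groups. The class of this step gathers steps that start from one molecule, drawn from two public data sets and recomputed alike, in each of which, as here, a carbon-carbon bond forms, a carbon-oxygen bond forms, a carbon-carbon bond breaks and a carbon-oxygen bond breaks. Membership goes by the changing bonds and by which of them share an atom, not by what else the molecule bears; the largest member has 10 non-hydrogen atoms.

The reactant is an open, uncharged chain. C8 carries a hydrogen, the amino group and an ethyl group, and the ethyl group is attached to it through the methylene carbon C4, which bears two hydrogens and a methyl group. C8 thus has four different groups on it, and the drawing gives it no stereochemistry. C2 bears no hydrogen: besides C8 and its two methyl groups, it carries O7. That oxygen has one other neighbour, a nitrogen with two hydrogens, which makes the group on C2 an aminooxy group, bound through O7.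

Four bonds change in this step. C8-C4 breaks and C2-C4 forms; C2-O7 breaks and C8-O7 forms. At the saddle point, C2, C4, C8 and O7 make up a ring of four atoms. What is new in the product `C[CH2:4][C:2](C)(C)[CH:8](N)[O:7]N` is the place of two groups: C2 now bears the ethyl group along with its two methyl groups, and C8 now bears the aminooxy group along with its amino group and hydrogen.

Barriers from the minimum at the reactant end of the path, in electronic energy, in the gas phase, on geometries optimised at B3LYP-D3(BJ)/def2-SVP. 78.9 kcal/mol at B3LYP/def2-SVP, 77.6 kcal/mol at B3LYP-D3(BJ)/def2-SVP: this step's barrier moves by -1.3 kcal/mol between the two. In its class, 95 steps computed alike, the same change comes to -0.6 kcal/mol in the median and to between -1.2 kcal/mol and 0.0 kcal/mol in eight of ten: this step lies under the lower end of that span. With the median of the class added, the barrier at B3LYP/def2-SVP met the one at B3LYP-D3(BJ)/def2-SVP within 0.6 kcal/mol in eight of ten or more of the counted steps; the same sum and allowance serve for a next step computed alike. Left as it stands, this step's 78.9 kcal/mol at B3LYP/def2-SVP lies 1.3 kcal/mol from its barrier at B3LYP-D3(BJ)/def2-SVP; the class's median added gives a sum of 78.3 kcal/mol, 0.7 kcal/mol away: outside the allowance. The 95 steps counted include this step.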